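Start with what you can read off the drawing, group by group: `CC[CH:2]=[N+:1]=[N-:4].C/[CH:9]=[CH:8]/C=O>>CC[C@@H:2]1[N:1]=[N:4][C@@H:8](C=O)[C@@H:9]1C`. What sits on the diazo carbon C2? An ethyl group and one hydrogen, and C2 is joined by a double bond to N1, the central nitrogen, which carries the formal plus charge. Next along the chain comes N4, the terminal nitrogen, with the formal minus charge and no substituent. And the second molecule? It is an alkene with its double bond between C9 and C8. C9 bears a methyl group and one hydrogen. C8 bears an aldehyde group and one hydrogen. So one end of the alkene carries a methyl group and the other end an aldehyde group, with the aldehyde carbon bonded directly to C8.

The step drawn here, read from left to right, is a 1,3-dipolar cycloaddition of a diazo compound to an alkene.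

Now, what changes between the two sides? Two bonds form, and you can name them from the labels. C2-C9 forms, joining the diazo carbon to the alkene carbon with the methyl group. N4-C8 forms, joining the terminal nitrogen to the alkene carbon with the aldehyde group. C2-N1 drops to a single bond, and C9-C8 drops to a single bond. N1-N4 is drawn as a double bond on both sides. What do you have on the right, then? A five-membered ring made of C2, N1, N4, C8 and C9, with no formal charges left. Walk around that ring and read off the groups. C2 bears the ethyl group, C8 bears the aldehyde group, and C9 bears the methyl group, and each of these three carbons keeps one hydrogen. C2 and C8 are the two ring carbons bonded to nitrogen, C2 to N1 and C8 to N4, and C9 stands between them, bonded to both. The product is drawn with three stereocentres, at C2, C8 and C9. And what shape does the calculation find at the saddle point? There the reacting atoms form a ring of five atoms, and the aldehyde's carbonyl group is s-cis to the reacting C9-C8 double bond.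

How far a bond has come means the share that it has made of its change in Wiberg bond order between the path's two ends; energies are electronic, at B3LYP-D3(BJ)/def2-SVP, in the gas phase, counted from the complex of the two partners. The step has a barrier of 11.0 kcal/mol and a reaction energy of -23.3 kcal/mol. The saddle point has C2-C9 at 2.14 Å (bond order 0.40) and N4-C8 at 2.51 Å (bond order 0.19). There the two forming bonds have come 30% of their way on the mean; in its class, 657 steps computed alike, the median is 34% and eight of ten lie between 27% and 39%: this step lies inside that span. Halved at the median of their reaction energies, -23.3 kcal/mol, these steps show a median of 32% at the saddle points of the more downhill half and of 37% in the other half: in this class the bonds have come less far at the saddle points of the more downhill steps; this step is of the more downhill half. Three classes, computed alike and ordered by their median reaction energies, each with that median and, behind it, the median of how far the bonds have come at its saddle points: 410 steps of the kind a 1,3-dipolar cycloaddition of a nitrile sulfide to an alkene: -33.6 kcal/mol, 27%; this step's own class, 657 steps: -23.3 kcal/mol, 34%; 45 steps of the kind a loss of dihydrogen from a cyclohexa-1,4-diene to an arene: -3.4 kcal/mol, 47%. Within 7 points of the median of this step's class: there lie eight of ten or more of its steps, and so much a next step of the class has to allow for; less far the more downhill that next step is. For steps of this kind the more reliable ωB97M-V/def2-TZVP puts the reaction energy about 8 kcal/mol lower than B3LYP-D3(BJ)/def2-SVP does, which would make it about -31 kcal/mol for this step. At ωB97M-V/def2-TZVP the median reaction energy for this step's class would be about -31 kcal/mol in place of -23.3 kcal/mol. At ωB97M-V/def2-TZVP the median reaction energy for the 1,3-dipolar cycloaddition of a nitrile sulfide to an alkene would be about -44 kcal/mol in place of -33.6 kcal/mol.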